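`C/[N:5]=[C:1](\c1ccc(Br)cc1)[N:2]=[N+:3]=[N-:8]`

The bond to make is N5-N8, and the list of bonds to break is empty: `C/[N:5]=[C:1](\c1ccc(Br)cc1)[N:2]=[N+:3]=[N-:8]>>C[n:5]1[c:1](-c2ccc(Br)cc2)[n:2][n:3][n:8]1`. As drawn, from left to right, this step is an azide-tetrazole ring closure.

Reading the reactant for my own notes: it's an imidoyl azide. C1 is double-bonded to N5, single-bonded to N2, and carries a para-bromophenyl group. N5 carries a methyl group as its one other substituent. The azide chain runs N2, N3, N8, with a formal positive charge on N3 and a formal negative charge on N8. N8 is the terminal atom, bonded to N3 alone. The two atoms to connect are therefore N5 and N8, and N5-N8 closes a five-membered ring of C1, N2, N3, N8 and N5. The product is a tetrazole, with four ring nitrogens and one ring carbon, and the formal charges on N3 and N8 are gone. Written with localised bonds, N5-C1 and N2-N3 drop to single bonds and C1-N2 rises to a double bond. N5 ends up bonded to the methyl carbon, C1 and N8.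

The geometries are those optimised in the gas phase, and a solvent model enters by single-point energies on them; the zero of every barrier is the reactant at its lowest located minimum; all barriers rest on electronic energies from B3LYP-D3(BJ)/def2-SVP. This step's barrier is 13.0 kcal/mol in the gas phase and 12.5 kcal/mol in a conductor-like polarizable continuum model of acetonitrile; that makes a shift of -0.5 kcal/mol. Among the steps counted for the class, 414 in all, the shifts centre on a median of -1.2 kcal/mol, with eight of ten inside -1.8 kcal/mol to -0.5 kcal/mol; this step belongs to those counted and lies at the upper edge of that span. For a further step that belongs to this class, to get the barrier in the conductor-like model of acetonitrile, take 1.2 kcal/mol off the one in the gas phase; the margin on that is 0.7 kcal/mol, the farthest that the span runs from its median; the margin speaks of the shift alone and leaves open whether the continuum model is right; with 0.7 kcal/mol of margin on 1.2 kcal/mol, eight cases of ten share the sign of the shift, while its size runs from -1.8 kcal/mol to -0.5 kcal/mol. Carried out on this step, the rule gives 13.0 kcal/mol less 1.2 kcal/mol, that is 11.8 kcal/mol; the barrier computed in the conductor-like model of acetonitrile is 12.5 kcal/mol; the gap, 0.7 kcal/mol, lies inside the margin; had nothing been taken off, only 0.5 kcal/mol would lie between the two: this step is served better without the rule.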